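Two bonds have to be made in `Cl/[CH:5]=[CH:7]/[CH:4]=[CH2:8].C1CC1[CH:1]=[O:9]>>Cl[C@H:5]1[CH:7]=[CH:4][CH2:8][C@@H:1](C2CC2)[O:9]1`: C8-C1 and C5-O9. As drawn, from left to right, this step is a hetero-Diels-Alder reaction of a diene with a heterodienophile. The diene `[CH2:8]=[CH:4]/[CH:7]=[CH:5]/Cl` is a chain of four carbons, C5, C7, C4 and C8, with its double bonds between C5 and C7 and between C4 and C8. C5 carries the chlorine atom and one hydrogen, and C8 is a methylene end with two hydrogens. The partner `[O:9]=[CH:1]C1CC1` is an aldehyde: C1 carries one hydrogen and the cyclopropyl group and is double-bonded to O9. The new bond C8-C1 joins the methylene end of the diene to the aldehyde carbon, and the new bond C5-O9 joins the chlorine-bearing end to the aldehyde oxygen. Each of C1-O9, C8-C4 and C7-C5 drops to a single bond, and C4-C7 rises to a double bond. The product `Cl[C@H:5]1[CH:7]=[CH:4][CH2:8][C@@H:1](C2CC2)[O:9]1` holds a new six-membered ring with O9 as its one heteroatom; C5 now bears chlorine and O9, and C1 bears the cyclopropyl group, O9 and C8. In this class two molecules meet at the saddle point; level, geometries and harmonic frequencies: B3LYP-D3(BJ)/def2-SVP, gas phase; both barriers count from the separated molecules. A barrier with zero-point energy is the electronic barrier plus the change in the energy that vibrations retain at absolute zero. +1.7 kcal/mol: that is the correction of this step, whose barrier is 23.8 kcal/mol in electronic energy and 25.5 kcal/mol with zero-point energy. Counted over 630 of the class's steps, the correction has a median of +2.0 kcal/mol; the middle four fifths reach from +1.4 kcal/mol to +2.5 kcal/mol; the step told here lies inside that range. A margin of 0.6 kcal/mol around the electronic barrier plus 2.0 kcal/mol took in at least four in five of these steps: keep it for a further step. 23.8 kcal/mol plus 2.0 kcal/mol makes 25.8 kcal/mol; computed: 25.5 kcal/mol; the gap, 0.3 kcal/mol, lies inside the margin.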